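Question: how high is the barrier for the addition of `CCC#[N+][O-]` to `O=C1CCC=C1Br`, and what does that number depend on?

Start from the drawn structures. In `CC[C:7]#[N+:3][O-:6]` the carbon C7 carries an ethyl group and is bonded to N3, which bears a formal positive charge, while O6 bears the negative one. In `O=C1CC[CH:5]=[C:1]1Br` the ring has five atoms. C1 carries the bromine and sits next to the carbonyl carbon, and C5 carries a hydrogen and sits next to a methylene group. C7-C5 forms and O6-C1 forms, giving `CCC1=NO[C@@]2(Br)C(=O)CC[C@@H]12`. At the transition state the reacting atoms make a ring of five atoms.

The forecaster reasoned that the carbonyl group should ease the addition compared with a plain alkene. It reasoned that the bromine on C1 would work against this by making C1 a quaternary centre, and that the cyclic enone would have to twist as the new bonds form. For the reaction energy the forecaster expected a strongly negative value from the trade of two pi bonds for two sigma bonds. It thought that lost enone conjugation and the fused bicyclic frame would take some of that back.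

A convention comes before any energy: barriers are counted from the separated molecules; unless something else is named they are given in electronic energy, in the gas phase, at ωB97M-V/def2-TZVP//B3LYP-D3(BJ)/def2-SVP. For this saddle point the calculation finds a barrier in electronic energy above the separated molecules at ωB97M-V/def2-TZVP//B3LYP-D3(BJ)/def2-SVP in the gas phase that comes to 14.3 kcal/mol. On the height of the climb, the blind forecast of 11.0 kcal/mol for the barrier in electronic energy above the separated molecules at ωB97M-V/def2-TZVP//B3LYP-D3(BJ)/def2-SVP in the gas phase came out 3.3 kcal/mol too low. The product side closes with a reaction energy in electronic energy between the separate, relaxed molecules of the two sides at ωB97M-V/def2-TZVP//B3LYP-D3(BJ)/def2-SVP in the gas phase that comes to -43.5 kcal/mol. The blind forecast of -40.0 kcal/mol for the reaction energy in electronic energy between the separate, relaxed molecules of the two sides at ωB97M-V/def2-TZVP//B3LYP-D3(BJ)/def2-SVP in the gas phase came out 3.5 kcal/mol too high.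

Now the same geometries at other levels: on the geometries optimised at B3LYP-D3(BJ)/def2-SVP, the saddle point's and those of the minima on both sides, the barrier in electronic energy above the separated molecules in the gas phase comes to 8.6 kcal/mol at B3LYP-D3(BJ)/def2-SVP, 16.0 kcal/mol at B3LYP/6-31G(d), 8.6 kcal/mol at PBE0-D3(BJ)/def2-SVP and 14.3 kcal/mol at ωB97M-V/def2-TZVP. Against the geometry's own level, in electronic energy in the gas phase, the change from B3LYP-D3(BJ)/def2-SVP to B3LYP/6-31G(d)//B3LYP-D3(BJ)/def2-SVP raises the barrier, counted from the separated molecules, by 7.4 kcal/mol. For the remaining functional, in electronic energy in the gas phase, the change from B3LYP-D3(BJ)/def2-SVP to PBE0-D3(BJ)/def2-SVP//B3LYP-D3(BJ)/def2-SVP moves the barrier, counted from the separated molecules, by 0.0 kcal/mol, which counts as about the same.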